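`C#C/[CH:8]=[CH:9]/[CH:4]=[CH:7]\[CH:6]=[CH2:1]`

An ethynyl group sits on C8, one end of a conjugated triene chain, and the other end, C1, is an unsubstituted methylene carbon: `C#C/[CH:8]=[CH:9]/[CH:4]=[CH:7]\[CH:6]=[CH2:1]>>C#C[C@H:8]1[CH:9]=[CH:4][CH:7]=[CH:6][CH2:1]1`. As drawn, from left to right, this step is a 6 pi electrocyclic ring closure. The six chain carbons run in the sequence C8, C9, C4, C7, C6, C1, and the ethynyl group is the one substituent on any of them: C8, C9, C4, C7 and C6 each bear one hydrogen, and C1 bears two. The double bonds of the reactant are C8-C9, C4-C7 and C6-C1, and C9-C4 and C7-C6 are the single bonds between them. Around C8-C9 the chain is drawn trans, with the ethynyl group and C4 on opposite sides; around C4-C7 it is drawn cis, with C9 and C6 on the same side. The triple bond joins directly onto C8, which extends the drawn alternation of multiple and single bonds beyond the six reacting atoms, yet its two carbons carry no label and their bonds stay as drawn. In the step, the two chain ends join: a new single bond C8-C1 forms, and no bond breaks. C9-C4 rises to a double bond, and C7-C6 rises to a double bond. C8-C9 drops to a single bond, C4-C7 drops to a single bond, and C6-C1 drops to a single bond. The product `C#C[C@H:8]1[CH:9]=[CH:4][CH:7]=[CH:6][CH2:1]1` contains a six-membered carbon ring. Its new stereocentre C8 bears the ethynyl group, one hydrogen, C9 and C1, and is drawn as one enantiomer; C1 is now a saturated methylene group bonded to C8 and C6. Electronic energies in the gas phase, barriers from the reactant at its lowest located minimum; both levels on geometries from B3LYP-D3(BJ)/def2-SVP. 32.1 kcal/mol at B3LYP/def2-SVP, 29.4 kcal/mol at B3LYP-D3(BJ)/def2-SVP: this step's barrier moves by -2.7 kcal/mol between the two. Its class, 171 steps computed alike, has a median of -1.5 kcal/mol for that change, with eight of ten from -3.3 kcal/mol to -1.0 kcal/mol: this step lies inside that span. For a next step of this class computed alike: add the class's median to the barrier at B3LYP/def2-SVP and allow for 1.8 kcal/mol: so near the sum came to the barrier at B3LYP-D3(BJ)/def2-SVP in eight of ten or more of these steps. For this step too the sum came within the allowance: 30.6 kcal/mol, 1.2 kcal/mol from its barrier at B3LYP-D3(BJ)/def2-SVP.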